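The groups at the reacting atoms can be read from the drawing of the reaction, `O=[N+]([O-])c1cccc(/[CH:8]=[CH:6]\[CH2:4][SiH3:7])c1>>O=[N+]([O-])c1cccc([C@@H:8]([CH:6]=[CH2:4])[SiH3:7])c1`. As drawn, from left to right, this step is a 1,3-silyl shift of an allylsilane. The reactant carries a benzene ring with a nitro group and, meta to that group, a three-carbon chain. C8 is the chain carbon joined to the ring; it bears one hydrogen and is doubly bonded to C6. C6 bears one hydrogen and is singly bonded to C4. C4 is a methylene carbon, and its remaining bond goes to Si7, the silicon of a silyl group with three hydrogens. The ring and C4 stand cis across the double bond between C8 and C6. The nitro group sits on the ring, two ring bonds from the carbon that holds C8, and none of the four reacting atoms bears it directly. Four bonds change, all of them among Si7, C4, C6 and C8. Si7-C8 forms and Si7-C4 breaks, so the silyl group passes from one end of the chain to the other. C6-C8 drops to a single bond and C4-C6 rises to a double bond. Every hydrogen stays on the atom that holds it in the reactant, and the ring and the nitro group are drawn unchanged, so reactant and product are isomers. New in the product are a terminal vinyl group, made up of C6 and C4, and a stereocentre at C8, which now bears the ring, the silyl group, the vinyl group and one hydrogen. Gas phase, electronic energies, barriers from the reactant at its lowest located minimum; the geometries come from B3LYP-D3(BJ)/def2-SVP. At B3LYP-D3(BJ)/def2-SVP this step's barrier is 48.0 kcal/mol, at B3LYP-D3(BJ)/def2-TZVP 46.6 kcal/mol: a move by -1.4 kcal/mol. That move has a median of -1.3 kcal/mol in its class (135 steps computed alike) and runs from -1.6 kcal/mol to -0.9 kcal/mol in eight of ten: this step lies inside that span. Add the class's median to a barrier at B3LYP-D3(BJ)/def2-SVP: in eight of ten or more of these steps the sum lay within 0.4 kcal/mol of the barrier at B3LYP-D3(BJ)/def2-TZVP; on a next step of the class allow for as much. On this step itself 48.0 kcal/mol with the median added gives 46.7 kcal/mol, 0.1 kcal/mol from the 46.6 kcal/mol at B3LYP-D3(BJ)/def2-TZVP: within that allowance; taken as it is, the barrier at B3LYP-D3(BJ)/def2-SVP misses that at B3LYP-D3(BJ)/def2-TZVP by 1.4 kcal/mol; this step is one of the 135 steps counted.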